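`C=C1C[N:3](N)/[C:1]1=[N:2]\[H].[CH2:7]=[CH2:6]`

Which bonds have to change before anything can be said about an energy? C7-H2 forms and C6-N3 forms, while N2-H2 breaks and N3-C1 breaks. The two molecules that meet are `[H]/N=C1/C(=C)CN1N` and `C=C`, and what leaves is the open chain `C=C(C#N)CN(N)CC`. With labels the step is `C=C1C[N:3](N)/[C:1]1=[N:2]\[H].[CH2:7]=[CH2:6]>>C=C(C[N:3](N)[CH2:6][CH3:7])[C:1]#[N:2]`.

What can be read off the drawings? In the cyclic reactant N3 and C1 are neighbours in a ring of four atoms, and C1 carries the imine nitrogen N2 with H2 on it. Ethene brings C6 and C7. N3 takes C6, C7 takes H2, and N3 lets go of C1, so the small ring opens. C1 is then left with N2 alone as its nitrogen, and in the product the two are drawn as a cyano group, while C6 and C7 have become an ethyl group on N3. At the saddle point the reacting atoms form a ring of six atoms: C1, N2, H2, C7, C6 and N3.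

An energy means nothing until its conventions are fixed. From where is it counted, in what kind of energy, and at which level were the structures found? Here barriers are counted from the separated molecules; unless something else is named they are given in electronic energy, in the gas phase, at B3LYP-D3(BJ)/def2-SVP.

How high is the saddle point, and what does each of the other levels make of the same structures? In the calculation, keeping the structures of the saddle point and of the minima on both sides as B3LYP-D3(BJ)/def2-SVP gave them, the barrier in electronic energy above the separated molecules in the gas phase is 44.2 kcal/mol at B3LYP-D3(BJ)/def2-SVP, 51.3 kcal/mol at B3LYP/def2-SVP, 48.6 kcal/mol at M06-2X/def2-TZVP and 49.7 kcal/mol at ωB97M-V/def2-TZVP.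

What is the share of the dispersion term in this? The computed answer is that at B3LYP-D3(BJ)/def2-SVP, in electronic energy, the D3(BJ) dispersion term lowers the barrier, counted from the separated molecules, by 7.1 kcal/mol.

How large is the shift for the next level in the row? Here, in electronic energy in the gas phase, the change from B3LYP-D3(BJ)/def2-SVP to M06-2X/def2-TZVP//B3LYP-D3(BJ)/def2-SVP raises the barrier, counted from the separated molecules, by 4.4 kcal/mol.

And for the remaining level? There, in electronic energy in the gas phase, the change from B3LYP-D3(BJ)/def2-SVP to ωB97M-V/def2-TZVP//B3LYP-D3(BJ)/def2-SVP raises the barrier, counted from the separated molecules, by 5.5 kcal/mol.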